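How high is the barrier of this step, and what does that height depend on?

Start with the structures as drawn: `Fc1cccc([N:9]=[N+:7]=[N-:8])c1.C[C:6](C)=[CH:3]OC(F)(F)F>>C[C:6]1(C)[N:9](c2cccc(F)c2)[N:7]=[N:8][C@@H:3]1OC(F)(F)F`. The aryl ring with its fluorine sits on N9, at one end of the azide. N7 is the middle nitrogen and carries the formal positive charge, and N8 is the other end, with the formal negative charge. On the alkene, C6 bears two methyl groups, while C3 bears one hydrogen and the trifluoromethoxy group, attached through oxygen. As drawn, from left to right, this step is a 1,3-dipolar cycloaddition of an azide to an alkene. The new bonds are N9-C6 and N8-C3. C6-C3 drops to a single bond, and so does N9-N7. The product is drawn with a five-membered ring.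

What would one predict from these structures alone? The forecaster reasoned that the oxygen on C3 would enrich the alkene and help the addition. It expected the trifluoromethoxy group to temper that donation. It thought the fluorine on the aryl ring would help slightly. The forecaster expected the two methyl groups on C6 to raise the barrier. For the energy of the whole step, the forecaster reasoned that trading two pi bonds for two sigma bonds would release energy. It expected the substituents on the new ring to give some of that back. The forecaster thought the aryl group would lose some conjugation with the azide.

To put numbers on this, note that what follows is electronic energy at ωB97M-V/def2-TZVP on geometries from B3LYP-D3(BJ)/def2-SVP in the gas phase, with each barrier counted from the separated molecules, wherever nothing else is named. For the climb to the saddle point, the calculation finds a barrier that comes to 22.4 kcal/mol above the separated molecules, in electronic energy at ωB97M-V/def2-TZVP//B3LYP-D3(BJ)/def2-SVP in the gas phase. The blind forecast of 22.0 kcal/mol for the barrier in electronic energy above the separated molecules at ωB97M-V/def2-TZVP//B3LYP-D3(BJ)/def2-SVP in the gas phase came out 0.4 kcal/mol too low, which counts as a hit.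

The partners can also settle into a complex, and that complex gives the count a second starting point. Counted from there, the step has a barrier that comes to 29.3 kcal/mol above the complex of the two partners, in electronic energy at ωB97M-V/def2-TZVP//B3LYP-D3(BJ)/def2-SVP in the gas phase. As for the gap between the two zeros, counted from the complex of the two partners the barrier in electronic energy at B3LYP-D3(BJ)/def2-SVP in the gas phase is 9.3 kcal/mol higher than counted from the separated molecules. Keep basis-set superposition in mind: with a double-zeta basis, partners that sit close use each other's basis functions, so the complex and the saddle point both come out a few kcal/mol too low relative to the separated molecules.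

Now keep the structures and change the method. Level after level on the same structures (the saddle point and the minima on both sides, from B3LYP-D3(BJ)/def2-SVP), the barrier in electronic energy above the separated molecules in the gas phase reads 16.0 kcal/mol at B3LYP-D3(BJ)/def2-SVP, 14.3 kcal/mol at B3LYP-D3(BJ)/6-31G(d), 21.3 kcal/mol at M06-2X/6-311+G(d,p), 16.4 kcal/mol at PBE0-D3(BJ)/def2-SVP and 22.4 kcal/mol at ωB97M-V/def2-TZVP. Set against the level of the geometries, from B3LYP-D3(BJ)/def2-SVP to M06-2X/6-311+G(d,p)//B3LYP-D3(BJ)/def2-SVP the barrier, counted from the separated molecules, rises by 5.3 kcal/mol; both barriers are in electronic energy in the gas phase. Going the other way, from B3LYP-D3(BJ)/def2-SVP to B3LYP-D3(BJ)/6-31G(d)//B3LYP-D3(BJ)/def2-SVP the barrier, counted from the separated molecules, falls by 1.7 kcal/mol; both barriers are in electronic energy in the gas phase. For the remaining level, from B3LYP-D3(BJ)/def2-SVP to PBE0-D3(BJ)/def2-SVP//B3LYP-D3(BJ)/def2-SVP the barrier, counted from the separated molecules, moves by 0.4 kcal/mol: the two values count as about the same; both barriers are in electronic energy in the gas phase.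

Last come the continuum models: going from the gas phase to a conductor-like polarizable continuum model of acetonitrile at B3LYP-D3(BJ)/def2-SVP, in electronic energy, moves the barrier, counted from the separated molecules, by 0.3 kcal/mol: the two values count as about the same, and going from the gas phase to the SMD (solvation model based on density) continuum model of acetonitrile at B3LYP-D3(BJ)/def2-SVP, in electronic energy, lowers the barrier, counted from the separated molecules, by 1.2 kcal/mol. The other medium comes next: going from the gas phase to a conductor-like polarizable continuum model of toluene at B3LYP-D3(BJ)/def2-SVP, in electronic energy, moves the barrier, counted from the separated molecules, by 0.2 kcal/mol: the two values count as about the same, and going from the gas phase to the SMD (solvation model based on density) continuum model of toluene at B3LYP-D3(BJ)/def2-SVP, in electronic energy, moves the barrier, counted from the separated molecules, by 0.9 kcal/mol: the two values count as about the same.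

Where does the step lead? The path ends with a reaction energy of -21.3 kcal/mol between the minima at the two ends of the path, in electronic energy at ωB97M-V/def2-TZVP//B3LYP-D3(BJ)/def2-SVP in the gas phase. The geometry's own level shows a reaction energy of -15.8 kcal/mol between the minima at the two ends of the path, in electronic energy at B3LYP-D3(BJ)/def2-SVP in the gas phase. The free molecules show a reaction energy of -28.4 kcal/mol between the separate, relaxed molecules of the two sides, in electronic energy at ωB97M-V/def2-TZVP//B3LYP-D3(BJ)/def2-SVP in the gas phase. The blind forecast of -25.0 kcal/mol for the reaction energy in electronic energy between the separate, relaxed molecules of the two sides at ωB97M-V/def2-TZVP//B3LYP-D3(BJ)/def2-SVP in the gas phase came out 3.4 kcal/mol too high.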